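`Cl[C:7](=[CH2:5])[CH:6]=[O:8].CCO[CH:1]=[CH2:4]`

Chlorine sits on C7, the carbon that also carries the methylene carbon C5 and the aldehyde carbon C6, and an ethoxy group sits on C1, the inner carbon of a vinyl ether: `Cl[C:7](=[CH2:5])[CH:6]=[O:8].CCO[CH:1]=[CH2:4]>>CCO[C@H:1]1[CH2:5][C:7](Cl)=[CH:6][O:8][CH2:4]1`. As drawn, from left to right, this step is a hetero-Diels-Alder reaction of a heterodiene with an alkene. One reactant, `[CH2:5]=[C:7](Cl)[CH:6]=[O:8]`, is a propenal with chlorine on its central carbon, and its four-atom chain C5, C7, C6, O8 holds two double bonds, C5-C7 and C6-O8, linked through the single bond C7-C6. C6 bears the aldehyde hydrogen, and C5 ends the chain with two hydrogens. The other reactant, `[CH2:4]=[CH:1]OCC`, is ethyl vinyl ether: its double bond C1-C4 has one hydrogen and the ethoxy oxygen on C1 and two hydrogens on C4. Two bonds form between the molecules. C5-C1 is a new bond from the methylene end of the heterodiene to the ethoxy-bearing carbon, and O8-C4 is a new bond from the aldehyde oxygen to the methylene end of the alkene. Within the old framework, C5-C7 drops to a single bond, C6-O8 drops to a single bond and C1-C4 drops to a single bond, and C7-C6 rises to a double bond. At the saddle point the reacting atoms form a ring of six atoms, and the transition state is exo. The product, `CCO[C@@H:1]1[CH2:4][O:8][CH:6]=[C:7](Cl)[CH2:5]1`, holds a new six-membered ring of five carbons and one oxygen, with a ring double bond between C7, still bearing chlorine, and C6, now bearing O8; C1 carries the ethoxy group and is a stereocentre. On geometries from B3LYP-D3(BJ)/def2-SVP throughout: electronic energies in the gas phase, with barriers from the separated molecules. From M06-2X/def2-TZVP to ωB97M-V/def2-TZVP this step's barrier goes from 31.0 kcal/mol to 32.1 kcal/mol: by +1.1 kcal/mol. The class's own record, 153 steps computed alike: a median move of +0.4 kcal/mol, eight of ten from 0.0 kcal/mol to +0.8 kcal/mol: this step lies over the upper end of that span. Between M06-2X/def2-TZVP and ωB97M-V/def2-TZVP the class's median move is small, +0.4 kcal/mol: on a next step of this class computed alike it is the allowance that counts: 0.4 kcal/mol around the barrier at M06-2X/def2-TZVP with the median added, as in eight of ten or more of these steps. For this step the sum is 31.4 kcal/mol and the barrier at ωB97M-V/def2-TZVP 32.1 kcal/mol: 0.7 kcal/mol apart, outside the allowance.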